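Student: Where along the path does the hydrogen move, and where does the new carbon-carbon bond close, when these two enamines react?

Start with what the drawings show. The first partner is `N/[CH:1]=[CH:5]\[CH3:9]`. Its C1 carries an amino group and is doubly bonded to C5, and C5 carries the methyl carbon C9, one of whose hydrogens is H9. The second partner is `N[CH:2]=[CH2:8]`. Here C2 bears the amino group and C8 is the unsubstituted methylene end. The product is `N[CH:2]([CH3:8])[CH:1](N)[CH:5]=[CH2:9]`. Comparing the two sides gives the list of changes. C9-H9 breaks. H9-C8 forms. C1-C2 forms, and it joins the two carbons that each carry nitrogen. C1-C5 drops to a single bond, C9-C5 rises to a double bond, and C2-C8 drops to a single bond. The reacting atoms C1, C5, C9, H9, C8 and C2 make up a ring of six at the transition state.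

What would one expect from these structures alone? A forecaster who saw no number reasoned that the electronics are poorly matched, since both partners carry an amino group and both should act as nucleophiles. It reasoned that the amino groups would not cooperate and that charge transfer would give the transition state scant help. The forecaster expected the barrier to lie somewhat above that of a plain hydrocarbon case. For the hydrogen transfer, the forecaster thought that C8 would accept H9 reluctantly, so that the breaking of C9-H9 should run ahead of the forming of H9-C8. The forecaster expected a high step without a strong energy release, so the transition state should sit near the middle. It expected all the bond changes to pass in a single event with no intermediate.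

Now walk along the path. Two conventions come in here: unless something else is named, an energy here is an electronic energy at B3LYP-D3(BJ)/def2-SVP in the gas phase, and a barrier is counted from the complex of the two partners; and the bond orders are of Wiberg's kind, in the IAO basis and the charges are IAO charges. Look at the reactant end, at where H9 stands between its two carbons and at the distance between C1 and C2: at 2% of the stretch of the path in which the bonds change the electronic energy at B3LYP-D3(BJ)/def2-SVP in the gas phase is 15.0 kcal/mol above the complex of the two partners, with H9-C8 at 1.92 Å (bond order 0.06), C1-C2 at 2.71 Å (0.03), C9-H9 at 1.12 Å (0.88).

Where is the top? The calculation places it so that the transition state lies at 31% of the stretch of the path in which the bonds change. The height it gives there is a barrier of 38.2 kcal/mol in electronic energy above the complex of the two partners at B3LYP-D3(BJ)/def2-SVP in the gas phase. Beside it, on the same geometries, stands a barrier of 47.2 kcal/mol in electronic energy above the complex of the two partners at ωB97M-V/def2-TZVP//B3LYP-D3(BJ)/def2-SVP in the gas phase. On the height, the blind forecast of 38.0 kcal/mol for the barrier in electronic energy above the complex of the two partners at B3LYP-D3(BJ)/def2-SVP in the gas phase came out 0.2 kcal/mol too low, which counts as a hit. On the position, the blind forecast that the transition state would be central holds: judged by how far the bond changes have come, the transition state is central.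

Beyond the top, look again at the same three bonds, and above all at the gap between the two nitrogen-bearing carbons: at 50% of the stretch of the path in which the bonds change the electronic energy at B3LYP-D3(BJ)/def2-SVP in the gas phase is 33.6 kcal/mol above the complex of the two partners, with H9-C8 at 1.14 Å (bond order 0.82), C1-C2 at 2.38 Å (0.44), C9-H9 at 1.86 Å (0.11).

Do the bonds change together or one after the other? For the carbon-carbon bond against the hydrogen transfer, the calculation finds that along the path C1-C2 lags behind H9-C8, and likewise along the path C1-C2 lags behind C9-H9. In terms of positions, H9-C8 reaches half of its change at 27% of the stretch of the path in which the bonds change, while C1-C2 reaches half of its change at 54% of that stretch. For the two bonds to the hydrogen, the blind forecast that C9-H9 would change before H9-C8 along the path stays open: the calculation does not settle it. As to the course of the path as a whole, the forecast that the path would run in one stage holds: along the path the bonds change in one stage.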